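Notes on one step, forecast first. What was on the table: the drawn structures, the bonds that change, the level, the medium and the question asked. What stayed hidden: every number of the calculation.

The step as drawn: `O=C[C:8]1=[CH:3][C@H:5](c2ccccc2)[N:4]=[N:7][CH2:1]1>>O=C[C:8](/[CH:3]=[CH:5]\c1ccccc1)=[CH2:1].[N:4]#[N:7]`. The step drawn here, read from left to right, is a retro-Diels-Alder loss of dinitrogen from a 3,6-dihydropyridazine to a diene.

Reading the left side atom by atom, the ring has six members: C8, C3, C5, N4, N7 and C1. C8 carries the aldehyde group and is drawn double to C3. C5 carries the phenyl group and one hydrogen, and it is a stereocentre. C1 is a methylene, and N4 and N7 are joined by a double bond. On the right side the ring is gone. C5-N4 and C1-N7 break, and N4 and N7 leave as dinitrogen with a triple bond. C5-C3 rises to a double bond, C8-C1 rises to a double bond, and C3-C8 drops to a single bond. The phenyl group stays on C5 and the aldehyde group stays on C8, on a chain of four carbons running C1, C8, C3, C5.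

The forecaster reasoned that the strong triple bond of dinitrogen and the conjugated diene on the carbon side would make the step strongly downhill. The forecaster concluded that the transition state should look like the reactant and sit early on the path. The phenyl group on C5 should spread out whatever character develops there as C5-N4 lengthens. The bare methylene at C1 was thought to gain no such help. The forecaster expected C5-N4 to be the longer of the two breaking bonds at the transition state. The forecaster expected a barrier typical of dinitrogen loss from a ring stabilized by conjugation.

Now the calculation, geometry first. The saddle point carries a single imaginary frequency of 362i cm-1, and the path runs in one stage.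

Start at the phenyl carbon. The optimised reactant has C5-N4 measuring 1.54 Å at the reactant end of the path. The saddle point has C5-N4 measuring 1.99 Å at the transition state. The forecast of 2.28 Å for C5-N4 came out 0.29 Å too long.

Then the methylene side. Here the path starts with C1-N7 measuring 1.50 Å at the reactant end of the path. At the saddle point stands C1-N7 measuring 1.64 Å at the transition state. The forecast of 2.02 Å for C1-N7 came out 0.38 Å too long.

How do the two bonds share the motion along the reaction coordinate? Of the stretching of the two breaking bonds in the imaginary mode, C5-N4 makes up 68%, and of the stretching of the two breaking bonds in the imaginary mode, C1-N7 makes up 32%.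

Bonding next. Bond orders are Wiberg bond orders in the IAO basis and charges are IAO charges, at B3LYP-D3(BJ)/def2-SVP. The pair C5-N4 and C1-N7 shows a bond order of 0.48 for C5-N4 at the transition state and a bond order of 0.74 for C1-N7. Across the carbon framework stand a bond order of 1.28 for C5-C3, a bond order of 1.15 for C8-C1 and a bond order of 1.51 for C3-C8. The nitrogen pair has reached a bond order of 2.32 for N7-N4.

What do the two nitrogens carry? The reactant end has a charge of -0.08 e on N7 at the reactant end of the path and a charge of -0.09 e on N4. The saddle point has a charge of -0.02 e on N7 at the transition state and a charge of -0.06 e on N4.

How far have the bonds come? C5-N4 has made 46% of its change in bond order, and C1-N7 has made 22% of its change in bond order. The two breaking bonds have made 34% of their change in bond order on average, and the calculation has a synchronicity of 0.66 at the transition state. Turning to the position on the path, the blind forecast that the transition state would be early holds: the transition state is early.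

Energies now. Unless something else is named, an energy here is an electronic energy at M06-2X/def2-TZVP on geometries from B3LYP-D3(BJ)/def2-SVP in the gas phase, and a barrier is counted from the reactant at its lowest located minimum. Between the two sides of the step stands a reaction energy of -37.2 kcal/mol in electronic energy between the separate, relaxed molecules of the two sides at M06-2X/def2-TZVP//B3LYP-D3(BJ)/def2-SVP in the gas phase.

Next, the surroundings. Going from the gas phase to the SMD (solvation model based on density) continuum model of toluene at B3LYP-D3(BJ)/def2-SVP, in electronic energy, raises the barrier, counted from the reactant at its lowest located minimum, by 1.7 kcal/mol. Going from the gas phase to the SMD (solvation model based on density) continuum model of acetonitrile at B3LYP-D3(BJ)/def2-SVP, in electronic energy, raises the barrier, counted from the reactant at its lowest located minimum, by 3.2 kcal/mol.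

Last comes the height of the climb itself. On the geometries optimised at B3LYP-D3(BJ)/def2-SVP, the saddle point's and those of the minima on both sides, the barrier in electronic energy above the reactant at its lowest located minimum in the gas phase comes to 7.0 kcal/mol at B3LYP-D3(BJ)/def2-SVP, 10.5 kcal/mol at PBE0-D3(BJ)/def2-SVP, 12.2 kcal/mol at ωB97M-V/def2-TZVP, 13.1 kcal/mol at ωB97X-D/def2-SVP and 10.6 kcal/mol at M06-2X/def2-TZVP. The blind forecast of 27.0 kcal/mol for the barrier in electronic energy above the reactant at its lowest located minimum at M06-2X/def2-TZVP//B3LYP-D3(BJ)/def2-SVP in the gas phase came out 16.4 kcal/mol too high.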